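A: How high is the barrier for this copper step?

B: Take the step itself first. `Ic1cc(Cn2ccnc2)c[c:2]([Br:3])c1.[Cu:1]<-1([N:4]2C(=O)CCC2)<-[n]2ccc(C(C)(C)C)cc2-c2cc(cc[n]21)C(C)(C)C>>[Cu:1]<-1([c:2]2cc(I)cc(c2)Cn2cncc2)([N:4]2C(CCC2)=O)([Br:3])<-[n]2ccc(cc2-c2[n]1ccc(c2)C(C)(C)C)C(C)(C)C`. Energies and structures are those of OrbMol v2 (a neural network potential).

A: What sits on the metal?

B: The ligands of Cu1 at the start include di-tert-butylbipyridine and a deprotonated pyrrolidinone. The lactam nitrogen N4 sits directly on Cu1.

A: How do the bipyridine nitrogens hold Cu1?

B: An arrow in the drawing is a bond whose two electrons come from the ligand.

A: Where is the aryl bromide?

B: The two molecules form one complex at the start. At the start the aryl halide lies beside the complex and is not bound to Cu1, so the barrier holds its whole approach. Its ring carries C2 with Br3, an iodine and an imidazolylmethyl group.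

A: What changes along the step?

B: In the drawing Cu1-C2 and Cu1-Br3 form while C2-Br3 breaks. What happens here is the cleavage of an aryl-halogen bond at a neutral copper complex, an oxidative addition. The iodine and the imidazolylmethyl group stay on the ring, and N4 and the bipyridine stay on Cu1.

A: Which spin state was used?

B: The complex was treated as a singlet throughout.

A: What did the forecaster have to work with?

B: The forecaster had the structures, the type of step, the method and a remark on the start, but no number. The forecaster reasoned that the amide-like nitrogen N4 pushed up the filled metal orbitals and made the metal a reasonable, though not strong, nucleophile toward the C2-Br3 bond. It judged the tert-butyl groups too far from the reaction centre to cost anything in bulk, and the iodine and the imidazolylmethyl group only mildly withdrawing. The forecaster also counted bromide a much harder leaving partner than iodide. It expected a crowded, poorly stabilised product, as copper resists giving up its filled shell and the gas phase gives charge separation in the saddle no help. It reasoned further that contact between the arene and the complex was lost on the way up, which added to the barrier. It therefore expected an uphill step with a late saddle, in which Cu1-C2 was almost fully formed and C2-Br3 well stretched, with Cu1, C2 and Br3 in a triangle.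

A: What did the calculation find?

B: OrbMol v2 approximates ωB97M-V/def2-TZVPD; a small network taught at this level on similar steps corrected the electronic energies. The electronic energies hold no zero-point energy. Values are gas-phase electronic energy, counted from the starting form. The step demands a climb of 33.2 kcal/mol to the saddle point. The start is one located arrangement of the partners, in one conformer, which need not be the lowest. For the barrier the guess stood at 32.0 kcal/mol, 1.2 kcal/mol too low.

A: And the end minus the start?

B: The second minimum sits 24.2 kcal/mol above the first. On end minus start the forecaster offered 14.0 kcal/mol, which is 10.2 kcal/mol too low.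

A: How do the bonds and angles around Cu1 read?

B: Cu1-Br3 is 2.38 Å at the transition state and 2.31 Å at the end. At the saddle point Cu1-N4 is 1.96 Å, at the end 1.88 Å. The angle C2-Cu1-Br3 runs from 60° in the transition state to 88° at the end. The angle N4-Cu1-C2 is 93° at the transition state and 84° at the end. C2-Br3 is 2.23 Å in the transition structure, against 1.90 Å at the start and 2.93 Å at the end. On C2-Br3 at the saddle point the forecaster gave 2.20 Å, which is 0.03 Å too short. Cu1-C2 goes from 2.04 Å in the transition state to 1.89 Å at the end. The guess for Cu1-C2 in the transition structure, 1.99 Å, came out 0.05 Å too short. One nitrogen of the chelating ligand is held only loosely by copper once this step has ended.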